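The forecaster's first thought was that the two ends of each molecule would differ, and that the reaction should be read from this difference. Before the reasoning, the structures. Partner A is `[CH2-:9]/[N+:7](C)=[CH:6]/C#N`, which bears C6, N7 and C9, and partner B is `[CH2:2]=[CH:5]NC(C)=O`, which bears C2 and C5. In the drawing, C9 is a methylene carbon with the formal negative charge, N7 carries the positive charge and a methyl group, and C6 carries the cyano group. On the alkene, C2 is the terminal methylene carbon and C5 is bonded to the amide nitrogen. The whole step is `C/[N+:7]([CH2-:9])=[CH:6]\C#N.CC(=O)N[CH:5]=[CH2:2]>>CC(=O)N[C@H:5]1[CH2:9][N:7](C)[C@@H:6](C#N)[CH2:2]1`. C6-C2 forms and C9-C5 forms, and the product `CC(=O)N[C@@H]1C[C@H](C#N)N(C)C1` holds a five-membered ring.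

Now the reasoning, retold for my own later use. The forecaster argued that the cyano group should pull electron density away from C6 and leave that end of the ylide ready to accept electrons, though it probably picked the wrong end: the cyano group stabilises negative charge at C6, which points to C9 as the more electrophilic carbon. It reasoned that the amide nitrogen would push density toward C2. The forecaster concluded that the push from C2 into C6 should be the main interaction, so it expected C6-C2 to be the tighter contact at the transition state and expected C9-C5 to be the more open one. For the height of the climb, the forecaster judged that the pairing would be neither well matched nor badly mismatched, and that the loss of freedom on joining two molecules should add to the cost. On the position of the transition state, the forecaster thought that a strongly exergonic ring closure should put it before the midpoint. Yet it expected the tighter contact to be well on its way by then, so it guessed central for the whole.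

Geometry comes before energy. For the contact at the cyano-bearing carbon, the optimised saddle point, of endo shape, has a C6-C2 distance of 2.42 Å at the transition state. Against that value, the forecast of 2.20 Å for C6-C2 is 0.22 Å shorter than the calculated value. The contact at the methylene end of partner A comes out as a C9-C5 distance of 2.26 Å. The forecast of 2.45 Å for C9-C5 is 0.19 Å longer than the calculated value. Side by side, C6-C2 at the transition state, 2.42 Å, is longer than C9-C5, 2.26 Å. The guess that C6-C2 would be the tighter contact does not hold.

Lengths alone do not tell how much bond is there, so I need a convention: the charges are IAO charges and the bond orders are of Wiberg's kind, in the IAO basis, at B3LYP-D3(BJ)/def2-SVP. By that measure, the bond order of C6-C2 at the transition state, 0.28, and that of C9-C5, 0.33, are about the same. Set against the product, C6-C2 has covered 30% of the way to its product bond order at the transition state, and C9-C5 has covered 34% of the way to its product bond order. The same analysis assigns a synchronicity of 0.94 at the transition state. Worth noting for the path as a whole: along the path the bonds change in one stage. The alkene bond keeps a C2-C5 bond order of 1.55 at the transition state. Where the saddle point sits along the way: the blind forecast that the transition state would be central does not hold: the transition state is early.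

A quick look at the electrons that move between the fragments: partner A has given up 0.08 e of charge at the transition state. That net flow runs against the guess that the push from C2 into C6 would be the main interaction. For the frontier orbitals, the gap from the HOMO of partner A to the LUMO of partner B at B3LYP-D3(BJ)/def2-SVP, 5.0 eV, and the gap from the HOMO of partner B to the LUMO of partner A at B3LYP-D3(BJ)/def2-SVP, 4.9 eV, are about the same.

Then the energies, with the convention stated once: the level is ωB97M-V/def2-TZVP//B3LYP-D3(BJ)/def2-SVP in the gas phase and the energies are given in free energy (low modes after Grimme, 1 M), unless something else is named; a barrier is counted from the complex of the two partners. Splitting the electronic part into fragments, the 9.8 kcal/mol of electronic energy to distort partner A, the 7.9 kcal/mol of electronic energy to distort partner B and the electronic interaction energy of -17.9 kcal/mol between them add up to the barrier of -0.2 kcal/mol in electronic energy above the separated molecules at B3LYP-D3(BJ)/def2-SVP in the gas phase. For the end of the path the calculation gives a -42.1 kcal/mol reaction energy in free energy (low modes after Grimme, 1 M) between the minima at the two ends of the path at ωB97M-V/def2-TZVP//B3LYP-D3(BJ)/def2-SVP in the gas phase. The climb itself comes out as a 14.2 kcal/mol barrier in free energy (low modes after Grimme, 1 M) above the complex of the two partners at ωB97M-V/def2-TZVP//B3LYP-D3(BJ)/def2-SVP in the gas phase. For this quantity, the blind forecast of 16.0 kcal/mol for the barrier in free energy (low modes after Grimme, 1 M) above the complex of the two partners at ωB97M-V/def2-TZVP//B3LYP-D3(BJ)/def2-SVP in the gas phase lies 1.8 kcal/mol over the calculated value and counts as a hit.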